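`C[C:9]1=[C:3](c2cccc([N+](=O)[O-])c2)[CH2:5][C:2](=[O:1])[CH2:6]1`

How does swapping the oxazol-2-yl group on C3 for a 3-nitrophenyl group change the loss of carbon monoxide from this ring ketone?

Start with the bonds. C5-C2 and C6-C2 both break, and no new bond forms between atoms as drawn. C2 leaves with O1 as carbon monoxide, and C2-O1 goes from the double bond of the ketone to the triple bond of the small molecule. C5-C3 and C9-C6 each rise to a double bond, and C3-C9 drops to a single bond. The ring of the starting ketone has five atoms, and the organic product is an open chain.

The two reactions differ in one group, the one on C3: 3-nitrophenyl in `C[C:9]1=[C:3](c2cccc([N+](=O)[O-])c2)[CH2:5][C:2](=[O:1])[CH2:6]1` and oxazol-2-yl in `C[C:9]1=[C:3](c2ncco2)[CH2:5][C:2](=[O:1])[CH2:6]1`. That group stands on an atom shared by C5-C3 and C3-C9, two bonds that change, and it stands next to C5, which loses its bond to C2. C6 is reached from C3 through C9.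

That leaves some open questions. Does the barrier move at all? Does C5-C2 respond to the swap, or C6-C2, or both?

Take the energy of the step. Throughout, energies are given in electronic energy at ωB97M-V/def2-TZVP//B3LYP-D3(BJ)/def2-SVP in the gas phase, unless something else is named, and a barrier is counted from the reactant at its lowest located minimum. In the calculation, going from the oxazol-2-yl member to the 3-nitrophenyl member lowers the barrier in electronic energy above the reactant at its lowest located minimum at ωB97M-V/def2-TZVP//B3LYP-D3(BJ)/def2-SVP in the gas phase by 1.1 kcal/mol, from 58.6 kcal/mol to 57.5 kcal/mol.

Now look at each transition state, atom by atom. For the bonds and atoms there, charges are IAO charges and bond orders are Wiberg bond orders in the IAO basis, at B3LYP-D3(BJ)/def2-SVP. As for its place on the path, the transition state is central in both members. Start at C5, the atom next to the group: how long is C5-C2 in each member? In the optimised structures, C5-C2 at the transition state of the oxazol-2-yl member, 2.04 Å, is shorter than that bond at the transition state of the 3-nitrophenyl member, 2.08 Å. Then the other breaking bond, C6-C2: C6-C2 at the transition state of the 3-nitrophenyl member, 2.16 Å, is shorter than that bond at the transition state of the oxazol-2-yl member, 2.24 Å. How do the two bonds compare within each member? Here, C6-C2 at the transition state of the 3-nitrophenyl member, 2.16 Å, is longer than C5-C2, 2.08 Å, and C5-C2 at the transition state of the oxazol-2-yl member, 2.04 Å, is shorter than C6-C2, 2.24 Å.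

What about the charges on the three carbons that share these two bonds? At this point, the two members are about the same in the charge on C5, the charge on C6 and the charge on C2, all at the transition state.

Where does the step end? As computed, the reaction energy in electronic energy between the separate, relaxed molecules of the two sides at ωB97M-V/def2-TZVP//B3LYP-D3(BJ)/def2-SVP in the gas phase for the oxazol-2-yl member, 29.1 kcal/mol, is higher than that for the 3-nitrophenyl member, 26.6 kcal/mol. The pair can also be read with the method used for the geometries: the barrier in electronic energy above the reactant at its lowest located minimum at B3LYP-D3(BJ)/def2-SVP in the gas phase for the oxazol-2-yl member, 56.8 kcal/mol, and that for the 3-nitrophenyl member, 56.0 kcal/mol, are about the same.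

Does the barrier go along with the C6-C2 distance at the transition state?

In this pair the lower barrier in electronic energy above the reactant at its lowest located minimum at ωB97M-V/def2-TZVP//B3LYP-D3(BJ)/def2-SVP in the gas phase goes with the shorter C6-C2 distance at the transition state.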